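In `C[C:2]#[N+:5][CH2-:8].CC(=O)OC[C:3]#[C:7]C>>CC(=O)OC[C:3]1=[C:7](C)[CH2:8][N:5]=[C:2]1C` the two bonds to be made are C2-C3 and C8-C7. The step drawn here, read from left to right, is a 1,3-dipolar cycloaddition of a nitrile ylide to an alkyne. The ylide is a chain of three heavy atoms: C2, N5 and C8. C2 bears a methyl group and is joined to N5 by a triple bond. N5 carries the formal positive charge and is singly bonded to C8, a methylene end with two hydrogens and the formal negative charge. The alkyne holds its triple bond between C3 and C7. A methyl group stands on C7. C3 bears a methylene group linked through oxygen to an acetyl group, which makes this partner an acetate ester. Each end of the ylide chain bonds to one end of the triple bond: C2 to C3, and C8 to C7. The drawing marks no bond as breaking. New in the product is a five-membered ring of neutral atoms, in which C3-C7 is a double bond, and C2, now bearing its methyl group and C3, is doubly bonded to N5. C7 bears its methyl group and C8, which remains a methylene group in the ring. The two barriers are taken from the separated molecules; one level serves throughout, B3LYP-D3(BJ)/def2-SVP, for geometries and harmonic frequencies too; free energies are for ideal gases at 1 atm each, 298.15 K; in this class two molecules meet at the saddle point. Zero-point energy, thermal enthalpy and entropy all change on the way up; the first two changes, and minus the temperature times the third, make the electronic barrier a free energy of activation. The electronic barrier of this step, 5.4 kcal/mol, becomes 18.9 kcal/mol in free energy: the correction amounts to +13.5 kcal/mol. +12.9 kcal/mol is the entropy term by itself: where two molecules moved and turned freely, one unit does so at the saddle point, and the rest has become vibration. Over 167 counted steps of the class: a median correction of +12.6 kcal/mol, +11.6 kcal/mol to +13.7 kcal/mol for four in five; this step's correction lies inside that range. Adding 12.6 kcal/mol to the electronic barrier of each of these steps gave the one in free energy to within 1.1 kcal/mol in at least four cases in five: the margin to keep. This step's own sum, 18.0 kcal/mol, misses the computed 18.9 kcal/mol by 0.9 kcal/mol: inside the margin.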